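`C[C:7]1=[C:1](C#N)[C@@:4]2(Cl)[CH:8]=[CH:10][C@@H:3]1[CH2:9][CH2:5]2>>C[c:7]1[cH:3][cH:10][cH:8][c:4](Cl)[c:1]1C#N.[CH2:9]=[CH2:5]`

`C[C@@:4]12[CH:8]=[CH:10][C@@H:3]([CH2:9][CH2:5]1)[C:7](C)=[C:1]2C#N>>C[c:4]1[cH:8][cH:10][cH:3][c:7](C)[c:1]1C#N.[CH2:9]=[CH2:5]`

Read from left to right, both reactions drawn here are of one class: each is a retro-Diels-Alder loss of an alkene from a bicyclooctadiene to an arene.

The single change between the two structures is the group on C4: the chloro member carries a chlorine atom there, the methyl member a methyl group. Everything else in the drawing is the same, and the labels mean the same atoms in both. Each molecule is a bridged bicycle with C4 and C3 as its bridgeheads, and C3 carries a hydrogen. Three two-carbon bridges join them. One bridge is the double bond between C1 and C7, with a cyano group on C1 and a methyl group on C7. The second is the double bond between C8 and C10, each with a hydrogen. The third is the saturated pair C5 and C9, two methylene units. In both members, C4-C5 and C3-C9 break, and no bond forms between atoms that start apart. C9-C5 rises to a double bond, and that bridge leaves as ethene. The six carbons left behind, C1, C7, C3, C10, C8 and C4, make up a benzene ring. The varied group sits directly on a reacting atom: C4 is one end of the breaking bond C4-C5, and it is bonded to C1. The second product is a benzonitrile, whose cyano group is flanked by a methyl group on C7 and the varied group on C4.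

The zero of both barriers is the reactant at its lowest located minimum; both kinds of energy rest on the geometries computed at B3LYP-D3(BJ)/def2-SVP, and the harmonic frequencies are computed there too; no lower barrier is named where the two lie within 1.0 kcal/mol; the barriers are given at B3LYP-D3(BJ)/def2-SVP, in the gas phase, all of them; for the free energies every molecule counts as an ideal gas at 1 atm and 298.15 K.

In electronic energy one finds a barrier of 30.8 kcal/mol for the chloro member and of 29.9 kcal/mol for the methyl member: the two lie 0.9 kcal/mol apart, too close to call.

The chloro member comes to a barrier of 27.6 kcal/mol in free energy, the methyl member to one of 26.5 kcal/mol; between the two lies a gap of 1.1 kcal/mol, the methyl member being the lower.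

The chloro member's barrier moves by -3.2 kcal/mol from electronic energy to free energy, the methyl member's by -3.4 kcal/mol; the gap, the methyl member's barrier less the chloro member's, goes from -0.9 kcal/mol to -1.1 kcal/mol: a move of 0.2 kcal/mol.

Over 130 counted pairs, made of 110 reactions of this class, the median size of a barrier's move is 2.9 kcal/mol, that of a gap's move 0.2 kcal/mol; 0.6 kcal/mol or less is the move of eight gaps in ten; of the 61 pairs whose gap is called in electronic energy, the order in free energy is the same in 60, the reverse in none and too close to call in 1; this pair is one of those counted.

When a further pair of the class is taken up, take the gap in electronic energy as the estimate of the gap in free energy, usually to within 0.6 kcal/mol; against a gap's 0.2 kcal/mol, a barrier's own median move is 2.9 kcal/mol: twice as much or more; how true the harmonic treatment is lies outside these numbers.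

For this pair the gap's move is 0.2 kcal/mol: within the 0.6 kcal/mol that covers eight cases of ten; too close to call in electronic energy, the pair's order is called in free energy: the methyl member has the lower barrier.

How often such an estimate holds was counted on some computed cases of the class; for further cases it may hold less often.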